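Which bonds have to be made and broken in the step `C1N2C[C@H:8]2[C@H:7]1[OH:3]>>C(N1C[CH2:8]1)[CH:7]=[O:3]`, what stands at the reacting atoms, and where does its barrier stand among the steps of its class?

The steps of its class are taken from two public data sets and computed anew: those in which the same pattern of bonds between the same elements forms, breaks and changes in order.

C8-H3 has to be made, O3-H3 and C7-C8 have to be broken, and O3-C7 rises to a double bond. H3 leaves O3 and ends on C8, a carbon two bonds away from O3. The reactant, `[OH:3][C@H:7]1CN2C[C@@H:8]12`, is a bicyclic alcohol of four carbons, one nitrogen and one oxygen, neutral as drawn. Its five ring atoms are the nitrogen, two methylene carbons, C7 and C8. The nitrogen and C8 are bonded to each other and belong to both rings: a three-membered ring closed by one methylene carbon, and a four-membered ring closed by the other methylene carbon and C7. C7 bears the hydroxyl group, made up of O3 and H3, along with one hydrogen, the methylene carbon of the four-membered ring and C8. C8 bears one hydrogen, the nitrogen, the methylene carbon of the three-membered ring and C7. Both carbons are drawn with defined stereochemistry. The hydroxyl group is the molecule's one substituent. C7-C8 is a bond of the four-membered ring and lies outside the three-membered ring, so its loss opens the one ring and leaves the other. At the saddle point H3, O3, C7 and C8 form a ring of four atoms. The product, `[O:3]=[CH:7]CN1C[CH2:8]1`, is an isomer of the reactant: what is new in it is an aldehyde group at C7, with O3 doubly bonded, and a methylene group at C8, which now bears the former H3. The remaining three-membered ring is an aziridine whose nitrogen carries the chain to the aldehyde.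

Geometries from B3LYP-D3(BJ)/def2-SVP; on them electronic energies in the gas phase, barriers from the minimum at the reactant end of the path.

This step's barrier is 74.2 kcal/mol at M06-2X/def2-TZVP and 74.6 kcal/mol at ωB97M-V/def2-TZVP: it moves by +0.4 kcal/mol.

The class's own record, 194 steps computed alike: a median move of -0.3 kcal/mol, eight of ten from -1.2 kcal/mol to 0.0 kcal/mol: this step lies over the upper end of that span.

A small median move, -0.3 kcal/mol: what counts on a next step of this class computed alike is the allowance, 0.9 kcal/mol around the barrier at M06-2X/def2-TZVP with the median added: it held in eight of ten or more of these steps.

On this step itself 74.2 kcal/mol with the median added gives 73.9 kcal/mol, 0.7 kcal/mol from the 74.6 kcal/mol at ωB97M-V/def2-TZVP: within that allowance; the allowance is the longer of the span's two sides, so a step beyond the span's nearer end can still lie within the allowance; without the median added the miss is 0.4 kcal/mol; this step is one of the 194 steps counted.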